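Student: What does this step do to its two molecules, and how do I estimate the barrier of the next step of its kind?

Tutor: Start with what sits at the reacting atoms. One molecule, `COC(=O)[c:11]1[n:3][n:4][cH:10][n:5][n:9]1`, is a tetrazine, a six-membered ring of four nitrogens and two carbons. C11 bears the methyl ester group and has N3 and N9 as ring neighbours; C10 bears a hydrogen and has N4 and N5 as ring neighbours. The other molecule, `CC(C)[C:6]#[CH:1]`, is a terminal alkyne: C1 bears a hydrogen, and C6 bears the isopropyl group. The whole step is drawn as `COC(=O)[c:11]1[n:3][n:4][cH:10][n:5][n:9]1.CC(C)[C:6]#[CH:1]>>COC(=O)[C@:11]12[N:3]=[N:4][C@H:10]([N:5]=[N:9]1)[C:6](C(C)C)=[CH:1]2`. The step drawn here, read from left to right, is a Diels-Alder reaction of an azine with an alkyne.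

Two bonds form: C11-C1, which puts the hydrogen-bearing alkyne carbon on the ester-bearing ring carbon, and C10-C6, which joins the isopropyl-bearing alkyne carbon to the ring carbon with the hydrogen. Inside the ring, N3-N4 and N9-N5 each rise to a double bond, and C11-N3, C11-N9, N4-C10 and N5-C10 each drop to a single bond. The triple bond C1-C6 becomes a double bond. What is new in the product is a bicyclic skeleton: C11 and C10 are joined by three bridges of two atoms each, N3-N4, N9-N5 and C1-C6. C11 now bears the ester group, two nitrogens and C1; C10 bears its hydrogen, two nitrogens and C6.

Counted from the separated molecules: electronic energies, gas phase, geometries from B3LYP-D3(BJ)/def2-SVP throughout. 9.0 kcal/mol at B3LYP-D3(BJ)/def2-SVP, 12.0 kcal/mol at B3LYP-D3(BJ)/def2-TZVP: this step's barrier moves by +3.0 kcal/mol between the two. Over 182 steps of the class, computed alike, that change has a median of +3.0 kcal/mol; its middle eight tenths run from +2.5 kcal/mol to +4.0 kcal/mol: this step lies inside that span. To estimate the barrier at B3LYP-D3(BJ)/def2-TZVP of a next step computed alike, take its barrier at B3LYP-D3(BJ)/def2-SVP, add the median of the class and keep 1.0 kcal/mol as allowance; eight of ten or more of the counted steps lay inside. With no median added, this step's two barriers, 9.0 kcal/mol and 12.0 kcal/mol, are 3.0 kcal/mol apart; adding the median gives 12.0 kcal/mol and leaves 0.0 kcal/mol: within the allowance. This step belongs to the 182 steps counted.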